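`Cl[C:9]1=[CH:4]CC[CH:8]=[CH:2]1.C[C:7]#[C:6]C#N`

Two bonds have to be made, C4-C7 and C8-C6, and none has to be broken outright, in the step `Cl[C:9]1=[CH:4]CC[CH:8]=[CH:2]1.C[C:7]#[C:6]C#N>>C[C:7]1=[C:6](C#N)[C@H:8]2CC[C@@H:4]1[C:9](Cl)=[CH:2]2`. As drawn, from left to right, this step is a Diels-Alder reaction with an alkyne as the dienophile. The diene `Cl[C:9]1=[CH:4]CC[CH:8]=[CH:2]1` is a six-membered ring that holds the double bonds C4-C9 and C2-C8, joined through the single bond C9-C2, while two methylene groups link C4 and C8 along the other side of the ring. Chlorine stands on C9, an inner carbon of the diene, and the other inner carbon, C2, carries hydrogen. The ends of the diene, C4 and C8, carry one hydrogen each. The alkyne `C[C:7]#[C:6]C#N` has its triple bond between C7 and C6, with a methyl group on C7 and a cyano group on C6. On the product side, C4-C9 drops to a single bond, as does C2-C8, C9-C2 rises to a double bond, and C7-C6 drops to a double bond. The product `C[C:7]1=[C:6](C#N)[C@@H:8]2[CH:2]=[C:9](Cl)[C@H:4]1CC2` is a bicyclic diene in which three bridges link C4 and C8: one through C7 and C6, one through C9 and C2, and one through the two methylene groups. The energies are electronic, in the gas phase; by reaction energy is meant the difference between the separate, relaxed molecules of the two sides; both levels are run on one set of geometries, from B3LYP-D3(BJ)/def2-SVP. This step's reaction energy reads -48.6 kcal/mol at M06-2X/def2-TZVP and -53.4 kcal/mol at ωB97M-V/def2-TZVP, a shift of -4.8 kcal/mol. For this class (393 counted steps), shifts run from -4.7 kcal/mol to -2.4 kcal/mol in eight cases of ten, with a median of -3.6 kcal/mol; this step, one of those counted, lies under that span. For a further step of this class, its reaction energy at M06-2X/def2-TZVP less 3.6 kcal/mol stands for the one at ωB97M-V/def2-TZVP, with a margin of 1.2 kcal/mol, as far as that span reaches from the median; the margin is on the shift between the two levels alone, not on how accurate either level is. This step by the rule: -48.6 kcal/mol less 3.6 kcal/mol comes to -52.2 kcal/mol; the value computed at ωB97M-V/def2-TZVP is -53.4 kcal/mol; the difference, 1.2 kcal/mol, is inside the margin; the rule aside, 4.8 kcal/mol separates the value at M06-2X/def2-TZVP from the value at ωB97M-V/def2-TZVP; since the margin is the span's longer side, a step beyond the end nearer the median can still lie inside it.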